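`C[c:9]1o[c:4](C)[cH:1][cH:5]1.COC(=O)OC[CH:6]=[O:7]`

I begin with the partners and what sits on the atoms that will react. The first partner is a five-membered ring with one oxygen. C9 and C4 are both bonded to that ring oxygen, and each carries a methyl group. C1 and C5 carry one hydrogen each. C5 is joined to C9, and C1 is joined to C4. The second partner has a carbon-oxygen double bond, C6-O7. C6 carries one hydrogen and a methylene group, and that methylene group is joined through an oxygen to a methyl carbonate group. Now I write the whole step down: `C[c:9]1o[c:4](C)[cH:1][cH:5]1.COC(=O)OC[CH:6]=[O:7]>>COC(=O)OC[C@@H:6]1[C@:9]2(C)O[C@@:4](C)([CH:1]=[CH:5]2)[O:7]1`. The step drawn here, read from left to right, is a hetero-Diels-Alder reaction of a diene with a heterodienophile.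

I read the changes off the two sides. Two bonds must form. C9-C6 is a new bond, and C4-O7 is a new bond. C6-O7 drops to a single bond. C9-C5 and C1-C4 each drop to a single bond, and C5-C1 rises to a double bond. The ring oxygen stays bonded to C9 and C4. At the saddle point the reacting atoms form a ring of six atoms, and the shape is exo.

The saddle point and the minima on both sides were optimised at B3LYP-D3(BJ)/def2-SVP. Every other level I use is a single point on those geometries. I have three questions. How high is the barrier at each level? Which sign does the reaction energy carry at each level? How far does each barrier lie from the one at the geometry's own level?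

Unless something else is named, an energy here is an electronic energy at B3LYP-D3(BJ)/def2-SVP in the gas phase and a barrier is counted from the separated molecules. I start at the geometry's own level, where the calculation finds a barrier of 18.3 kcal/mol in electronic energy above the separated molecules at B3LYP-D3(BJ)/def2-SVP in the gas phase. Between the two sides lies a reaction energy of 0.9 kcal/mol in electronic energy between the separate, relaxed molecules of the two sides at B3LYP-D3(BJ)/def2-SVP in the gas phase.

I take the basis set next, and I keep the functional of the geometry's own level. The saddle point now comes out with a barrier of 17.4 kcal/mol in electronic energy above the separated molecules at B3LYP-D3(BJ)/6-31G(d)//B3LYP-D3(BJ)/def2-SVP in the gas phase. For the two sides I get a reaction energy of -0.7 kcal/mol in electronic energy between the separate, relaxed molecules of the two sides at B3LYP-D3(BJ)/6-31G(d)//B3LYP-D3(BJ)/def2-SVP in the gas phase. In electronic energy in the gas phase, the change from B3LYP-D3(BJ)/def2-SVP to B3LYP-D3(BJ)/6-31G(d)//B3LYP-D3(BJ)/def2-SVP moves the barrier, counted from the separated molecules, by 0.9 kcal/mol: the two values count as about the same.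

Now I turn to another functional, which comes with another basis set. This step has a barrier of 18.2 kcal/mol in electronic energy above the separated molecules at PBE0-D3(BJ)/def2-TZVP//B3LYP-D3(BJ)/def2-SVP in the gas phase. The two sides are separated by a reaction energy of -2.9 kcal/mol in electronic energy between the separate, relaxed molecules of the two sides at PBE0-D3(BJ)/def2-TZVP//B3LYP-D3(BJ)/def2-SVP in the gas phase. In electronic energy in the gas phase, the change from B3LYP-D3(BJ)/def2-SVP to PBE0-D3(BJ)/def2-TZVP//B3LYP-D3(BJ)/def2-SVP moves the barrier, counted from the separated molecules, by 0.1 kcal/mol: the two values count as about the same.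

One level remains, and it shares its basis set with the geometry's own level. Its functional is a third one. I find a barrier of 19.7 kcal/mol in electronic energy above the separated molecules at ωB97X-D/def2-SVP//B3LYP-D3(BJ)/def2-SVP in the gas phase. The two sides stand at a reaction energy of -3.4 kcal/mol in electronic energy between the separate, relaxed molecules of the two sides at ωB97X-D/def2-SVP//B3LYP-D3(BJ)/def2-SVP in the gas phase. In electronic energy in the gas phase, the change from B3LYP-D3(BJ)/def2-SVP to ωB97X-D/def2-SVP//B3LYP-D3(BJ)/def2-SVP raises the barrier, counted from the separated molecules, by 1.4 kcal/mol.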